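`FC(F)(F)c1ccc([C:4]#[CH:1])cc1.Cl[B:7](Cl)[Cl:2]>>FC(F)(F)c1ccc(/[C:4](=[CH:1]/[B:7](Cl)Cl)[Cl:2])cc1`

`CC(C)[C:4]#[CH:1].Cl[B:7](Cl)[Cl:2]>>CC(C)/[C:4](=[CH:1]/[B:7](Cl)Cl)[Cl:2]`

Read from left to right, both reactions drawn here are of one class: each is a haloboration of an alkyne, boron and the halogen adding to one side over four centres.

The 4-(trifluoromethyl)phenyl member and the isopropyl member share one reagent and one set of reacting atoms. The reagent is boron trichloride: boron B7 carries three chlorines, one of them Cl2. The other partner in each case is a terminal alkyne, in which C1 is the end carbon and holds a hydrogen, and C4 is the inner carbon of the triple bond. In both reactions two bonds form and one breaks. C1-B7 forms, which ties the boron to the end carbon. C4-Cl2 forms, which puts a chlorine on the inner carbon. B7-Cl2 breaks, which takes that chlorine off the boron. C1-C4, drawn triple in the alkyne, is drawn double in the product.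

The one group that is changed stands on C4, an atom that takes on a new bond. In the 4-(trifluoromethyl)phenyl member, C4 carries a benzene ring, with a trifluoromethyl group on the ring carbon opposite the one bonded to C4. In the isopropyl member, C4 carries an isopropyl group, bonded through its branching carbon.

Each product is an alkene. C1 holds its hydrogen and a boron with two chlorines, and C4 holds Cl2 and the changed group. As drawn, B7 and Cl2 stand on the same side of the double bond.

The energies in both media rest on the geometries optimised in the gas phase; a gap is called only where it is larger than 1.0 kcal/mol; electronic energy and the level B3LYP-D3(BJ)/def2-SVP apply to every barrier here; for either member a barrier is the height above the separated molecules.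

In the gas phase one finds a barrier of 9.2 kcal/mol for the 4-(trifluoromethyl)phenyl member and of 6.9 kcal/mol for the isopropyl member: the isopropyl member has the lower barrier, by 2.3 kcal/mol.

In a conductor-like polarizable continuum model of toluene the calculation gives 6.1 kcal/mol for the 4-(trifluoromethyl)phenyl member and 3.8 kcal/mol for the isopropyl member: the isopropyl member has the lower barrier, by 2.3 kcal/mol.

Set against the gas phase, the conductor-like model of toluene moves the 4-(trifluoromethyl)phenyl member's barrier by -3.1 kcal/mol and the isopropyl member's by -3.1 kcal/mol; the gap, the isopropyl member's barrier less the 4-(trifluoromethyl)phenyl member's, stays at -2.3 kcal/mol: unchanged to the tenth.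

Taking the counted pairs of the class together, 50 pairs of 59 reactions, the same change of medium moves a barrier by 1.9 kcal/mol in the median and a pair's gap by 0.2 kcal/mol, sizes without sign; eight of ten gaps move by 1.0 kcal/mol or less; where the gap is called in the gas phase, in 34 pairs, the order holds in the conductor-like model of toluene in 32, turns in none and is too close to call in 2; the class's count takes in this pair too.

With a further pair of the class in view, the gap in the gas phase stands for the gap in the conductor-like model of toluene, give or take 1.0 kcal/mol in eight cases of ten; a single barrier is another matter: its median move, 1.9 kcal/mol, is at least twice the gap's, 0.2 kcal/mol; the 1.0 kcal/mol comes from the spread of the gaps' moves and says nothing of the error of the continuum model.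

For this pair the gap's move is 0.0 kcal/mol: within the 1.0 kcal/mol that covers eight cases of ten; the pair's order holds: the isopropyl member has the lower barrier in the gas phase and in the conductor-like model of toluene.

How often such an estimate holds was counted on some computed cases of the class; for further cases it may hold less often.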